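The question is how far the barrier of the step that turns `CN(C)c1cc[c:1]([C:5](=O)[N:2]=[N+:8]=[N-:7])cc1` into `CN(C)c1ccc(N=C=O)cc1` and `N#N` differs from level to level when the structures stay the same.

C1-N2 has to be made, and C1-C5 and N2-N8 have to be broken. In the same step C5-N2 rises to a double bond and N8-N7 rises to a triple bond. Read off the drawing, the ring carbon C1 gives up the carbonyl carbon C5 and takes N2, the nitrogen that C5 carried, while N8 and N7 leave as a separate molecule. The dimethylamino group on the ring takes part in none of these changes of bonds.

The saddle point of this step and the minima on both sides were optimised at B3LYP-D3(BJ)/def2-SVP, and every other level here is a single point on those structures. Three questions are open. What does another basis set with the same functional do to the barrier on these structures? What does another functional with another basis set do to it? And what is the reaction energy at each level?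

Unless something else is named, an energy here is an electronic energy at B3LYP-D3(BJ)/def2-SVP in the gas phase, and a barrier is counted from the reactant at its lowest located minimum.

Take the shifts before the barriers. With the functional kept and the basis set changed, going from B3LYP-D3(BJ)/def2-SVP to B3LYP-D3(BJ)/6-31G(d)//B3LYP-D3(BJ)/def2-SVP, in electronic energy in the gas phase, lowers the barrier, counted from the reactant at its lowest located minimum, by 5.1 kcal/mol. With another functional as well as another basis set, going from B3LYP-D3(BJ)/def2-SVP to ωB97X-D/def2-TZVP//B3LYP-D3(BJ)/def2-SVP, in electronic energy in the gas phase, lowers the barrier, counted from the reactant at its lowest located minimum, by 3.6 kcal/mol.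

Now the barriers themselves, in the same order. The structures' own level has a barrier in electronic energy above the reactant at its lowest located minimum at B3LYP-D3(BJ)/def2-SVP in the gas phase that comes to 41.0 kcal/mol. The single point with the same functional gives a barrier in electronic energy above the reactant at its lowest located minimum at B3LYP-D3(BJ)/6-31G(d)//B3LYP-D3(BJ)/def2-SVP in the gas phase that comes to 35.9 kcal/mol. The single point with the other functional arrives at a barrier in electronic energy above the reactant at its lowest located minimum at ωB97X-D/def2-TZVP//B3LYP-D3(BJ)/def2-SVP in the gas phase that comes to 37.4 kcal/mol.

The remaining question concerns the two ends of the step, `CN(C)c1ccc(C(=O)N=[N+]=[N-])cc1` on one side and `CN(C)c1ccc(N=C=O)cc1` with `N#N` on the other. The structures' own level has a reaction energy of -40.6 kcal/mol in electronic energy between the separate, relaxed molecules of the two sides at B3LYP-D3(BJ)/def2-SVP in the gas phase. The single point with the same functional gives a reaction energy of -40.5 kcal/mol in electronic energy between the separate, relaxed molecules of the two sides at B3LYP-D3(BJ)/6-31G(d)//B3LYP-D3(BJ)/def2-SVP in the gas phase. The single point with the other functional yields a reaction energy of -47.4 kcal/mol in electronic energy between the separate, relaxed molecules of the two sides at ωB97X-D/def2-TZVP//B3LYP-D3(BJ)/def2-SVP in the gas phase.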